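In the step `COC(=O)C[C:5]1=[N:2][C@H:6](C)[CH2:7]1>>COC(=O)C[C:5](/[N:2]=[CH:6]/C)=[CH2:7]`, which bonds are made and broken, between which labelled atoms, and what does each reacting atom carry on either side of the arrow?

The step drawn here, read from left to right, is a four-electron ring opening of a 1-azetine.

C7-C6 breaks, and it is the one connection lost; no pair of atoms that was unbonded in the reactant becomes bonded in the product. C7-C5 rises to a double bond. N2-C6 rises to a double bond. C5-N2 drops to a single bond. No hydrogen changes its atom.

The starting molecule is a four-membered ring with one double bond in it, that between C5 and N2; C5 is bonded to N2 and C7, and C6 is bonded to N2 and C7. Outside the ring, C5 carries a methylene group joined to a methyl ester. N2 carries no substituent. C6 carries a methyl group and a hydrogen, and it is a stereocentre, drawn as one enantiomer. C7 is a ring methylene with its two hydrogens. The ester side chain on C5 and the methyl group on C6 stand outside the list of changing bonds: each keeps its connections on both sides of the arrow.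

The product, `[CH2:7]=[C:5](CC(=O)OC)/[N:2]=[CH:6]/C`, is an open chain. New in it are the terminal methylene C7, doubly bonded to C5, and the double bond between N2 and C6, across which C5 and the methyl group are drawn trans. C6 now bears one hydrogen and the methyl group, and the stereocentre of the reactant is gone.

Both barriers count from the reactant at its lowest located minimum, at B3LYP-D3(BJ)/def2-SVP in the gas phase, with geometries and harmonic frequencies of that level; in this class one molecule passes through the saddle point.

The energy that vibrations keep at absolute zero, the zero-point energy, differs between starting point and saddle point: that difference is added.

This reaction's barrier: 33.1 kcal/mol in electronic energy, 31.0 kcal/mol with zero-point energy; the correction is -2.1 kcal/mol.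

Four in five of 329 counted reactions of the class show a correction from -2.1 kcal/mol to -1.5 kcal/mol, median -1.8 kcal/mol.

For a further reaction of the class: its electronic barrier less 1.8 kcal/mol, margin 0.3 kcal/mol: enough in at least four of five counted reactions.

For this reaction the median correction gives 31.3 kcal/mol, the computed barrier 31.0 kcal/mol: a gap of 0.3 kcal/mol, inside the margin.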